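`O=[N+]([O-])c1ccc(-c2cc[n:2][c:8]([N:4]=[N+:7]=[N-:6])c2)cc1`

An azide group sits on C8 of a pyridine ring, next to the ring nitrogen N2, and a nitrophenyl group stands on the ring carbon para to N2: `O=[N+]([O-])c1ccc(-c2cc[n:2][c:8]([N:4]=[N+:7]=[N-:6])c2)cc1>>O=[N+]([O-])c1ccc(-c2cc[n:2]3[n:6][n:7][n:4][c:8]3c2)cc1`. The azide chain runs from N4, bonded to C8, through N7 to the terminal N6. On the right of the arrow, N6 is bonded to N2, so N2-N6 is a new bond, and C8-N4 gains double-bond character. The product holds a five-membered ring of four nitrogen atoms and one carbon atom, fused to the six-membered ring. The step drawn here, read from left to right, is an azide-tetrazole ring closure. How high is the saddle point between these two structures? Does that height stay put from one kind of energy to the next, and from where is it counted?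

Barriers are counted from the reactant at its lowest located minimum; unless something else is named they are given in electronic energy, in the gas phase, at ωB97M-V/def2-TZVP//B3LYP-D3(BJ)/def2-SVP. On this footing the ring closure has a barrier of 20.3 kcal/mol in electronic energy above the reactant at its lowest located minimum at ωB97M-V/def2-TZVP//B3LYP-D3(BJ)/def2-SVP in the gas phase. Zero-point energy is the next term, and with it the step has a barrier of 19.8 kcal/mol in electronic energy with zero-point energy above the reactant at its lowest located minimum at ωB97M-V/def2-TZVP//B3LYP-D3(BJ)/def2-SVP in the gas phase. The enthalpy of activation is the enthalpy difference between the saddle point and the reactant, which includes the zero-point energy and the thermal energy of the molecule. For this closure the calculation reports a barrier of 19.2 kcal/mol in enthalpy above the reactant at its lowest located minimum at ωB97M-V/def2-TZVP//B3LYP-D3(BJ)/def2-SVP in the gas phase. Going from electronic energy to enthalpy at B3LYP-D3(BJ)/def2-SVP in the gas phase lowers the barrier, counted from the reactant at its lowest located minimum, by 1.2 kcal/mol. Free energy comes next, and the step has a barrier of 20.7 kcal/mol in free energy (harmonic, 1 atm) above the reactant at its lowest located minimum at ωB97M-V/def2-TZVP//B3LYP-D3(BJ)/def2-SVP in the gas phase. Going from electronic energy to free energy (harmonic, 1 atm) at B3LYP-D3(BJ)/def2-SVP in the gas phase moves the barrier, counted from the reactant at its lowest located minimum, by 0.3 kcal/mol, which counts as about the same. The treatment of the low modes then enters, and the closure shows a barrier of 20.5 kcal/mol in free energy (low modes after Grimme, 1 atm) above the reactant at its lowest located minimum at ωB97M-V/def2-TZVP//B3LYP-D3(BJ)/def2-SVP in the gas phase. The standard state is the remaining choice: the harmonic treatment has a barrier of 20.7 kcal/mol in free energy (harmonic, 1 M) above the reactant at its lowest located minimum at ωB97M-V/def2-TZVP//B3LYP-D3(BJ)/def2-SVP in the gas phase, and the Grimme treatment has a barrier of 20.5 kcal/mol in free energy (low modes after Grimme, 1 M) above the reactant at its lowest located minimum at ωB97M-V/def2-TZVP//B3LYP-D3(BJ)/def2-SVP in the gas phase.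

From where is the barrier counted? One molecule reacts here, so there are no separated partners to count from. The path has a minimum at its reactant end, a starting point of its own, and from there the optimised path shows a barrier of 20.3 kcal/mol in electronic energy above the minimum at the reactant end of the path at ωB97M-V/def2-TZVP//B3LYP-D3(BJ)/def2-SVP in the gas phase.

Where does the step lead? The closure has a -3.6 kcal/mol reaction energy in electronic energy between the minima at the two ends of the path at ωB97M-V/def2-TZVP//B3LYP-D3(BJ)/def2-SVP in the gas phase. It also has a 1.9 kcal/mol reaction energy in electronic energy between the minima at the two ends of the path at B3LYP-D3(BJ)/def2-SVP in the gas phase.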